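`COC[C:9]([CH:4]=[CH2:1])=[N+:3]=[N-:2]`

Student: How does this molecule close into a ring, and what does the calculation say about the climb on the way there?

Tutor: One bond has to be made, C1-N2, and none has to be broken outright. The reaction as drawn is `COC[C:9]([CH:4]=[CH2:1])=[N+:3]=[N-:2]>>COC[C:9]1=[CH:4][CH2:1][N:2]=[N:3]1`. As drawn, from left to right, this step is a 1,5-electrocyclisation of a vinyldiazo compound to a 3H-pyrazole.

Let us read the left side atom by atom. C1 is the methylene end of a carbon-carbon double bond, and its partner in that bond is C4, which carries one hydrogen. C4 is joined to C9. C9 carries the methoxymethyl group and also the diazo group, in which N3 stands next to C9 and N2 is the terminal nitrogen. N3 bears the positive formal charge and N2 the negative one.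

Now the right side. The product, `COC[C:9]1=[CH:4][CH2:1][N:2]=[N:3]1`, holds a five-membered ring. Its ring atoms run C1, C4, C9, N3, N2, and the new bond C1-N2 closes that ring. Both formal charges are gone from the drawing. C1-C4 and N3-C9 drop to single bonds in the same step, and C4-C9 rises to a double bond. The methoxymethyl group stays on C9 throughout.

The drawing tells us which bonds change. It leaves open how high the path goes, where its top lies and how the change runs. Two conventions are needed here. Throughout, energies are given in electronic energy at B3LYP-D3(BJ)/def2-SVP in the gas phase, unless something else is named, and a barrier is counted from the minimum at the reactant end of the path. For the bonds, by bond order is meant the Wiberg bond order in the IAO basis.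

Now walk along the path from the reactant end, with your eye on the new bond C1-N2. 25% into the stretch of the path in which the bonds change, the electronic energy at B3LYP-D3(BJ)/def2-SVP in the gas phase stands at 22.7 kcal/mol above the minimum at the reactant end of the path; C1-N2 is 2.36 Å long (bond order 0.26).

How high does the path go, then? The calculation gives a barrier of 25.8 kcal/mol in electronic energy above the minimum at the reactant end of the path at B3LYP-D3(BJ)/def2-SVP in the gas phase. Right beside it stands a barrier of 25.4 kcal/mol in electronic energy above the minimum at the reactant end of the path at ωB97M-V/def2-TZVP//B3LYP-D3(BJ)/def2-SVP in the gas phase.

And where does the transition state lie? The transition state lies at 42% of the stretch of the path in which the bonds change.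

How far have the bond changes come at that point? Judged by how far the bond changes have come, the transition state is central.

In how many stages do the bonds change? Along the path the bonds change in one stage.

And at what point has C1-N2 made half of its change? C1-N2 reaches half of its change at 49% of the stretch of the path in which the bonds change.

Then look once more at C1 and N2. 76% into the stretch of the path in which the bonds change, the electronic energy at B3LYP-D3(BJ)/def2-SVP in the gas phase stands at 12.9 kcal/mol above the minimum at the reactant end of the path; C1-N2 is 1.84 Å long (bond order 0.82).

At 76% of that stretch the path is not yet at its end: the energy there lies 18.8 kcal/mol above the minimum at the product end of the path. The step comes out with a reaction energy of -5.9 kcal/mol in electronic energy between the minima at the two ends of the path at B3LYP-D3(BJ)/def2-SVP in the gas phase. B3LYP-D3(BJ)/def2-SVP puts this step's reaction energy too high: on the same geometries ωB97M-V/def2-TZVP gives -13.2 kcal/mol.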